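`C/[N+:3]([CH2-:8])=[CH:4]\C#N.C/[CH:5]=[CH:7]/C#N>>C[N:3]1[CH2:8][C@@H:7](C#N)[C@H:5](C)[C@@H:4]1C#N`

`C/[N+:3]([CH2-:8])=[CH:4]\C#N.C/[CH:5]=[CH:7]/[N+](=O)[O-]>>C[N:3]1[CH2:8][C@H:7]([N+](=O)[O-])[C@@H:5](C)[C@H:4]1C#N`

The two reactions shown share their class: either one, taken from left to right as drawn, is a 1,3-dipolar cycloaddition of an azomethine ylide to an alkene.

The cyano member and the nitro member start from the same ylide, a three-atom unit that runs from the methylene end C8 through N3 to C4. N3 carries a plus charge and a methyl group, C8 carries the minus charge, and C4 carries a hydrogen and a cyano group. The second molecule on the left-hand side of each member is an alkene, C5 double-bonded to C7, with a methyl group on C5. On the right-hand side of each reaction stands one molecule, a five-membered ring holding one nitrogen. Two bonds form, C4-C5 and C8-C7, and these close the ring. C5-C7 drops to a single bond. The carbon-nitrogen double bond of the ylide is gone as well: that nitrogen has three single bonds on the right-hand side, and the plus and minus charges of the ylide have disappeared from the drawing. The group that changes is the one on C7: a cyano group in the cyano member, a nitro group in the nitro member. On the left-hand side it sits directly on C7, an alkene carbon and an atom whose bonds change. On the right-hand side it sits on that same atom, by then a ring carbon joined to C8 and C5.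

One definition serves both members: right-hand side less left-hand side, taken between the separate, relaxed molecules of the two sides; the four reaction energies are electronic energies, computed for the gas phase; two reaction energies within 1.0 kcal/mol of each other are too close to call; otherwise the more negative one is named as the lower; the same structures, those optimised at B3LYP-D3(BJ)/def2-SVP, are used at both levels. The reaction energies at B3LYP-D3(BJ)/def2-SVP are -53.9 kcal/mol (the cyano member) and -57.4 kcal/mol (the nitro member); the nitro member's reaction energy is the lower of the two, by 3.5 kcal/mol. The cyano member has a reaction energy of -47.9 kcal/mol at B3LYP-D3(BJ)/def2-TZVP, the nitro member one of -50.0 kcal/mol; the difference comes to 2.1 kcal/mol, and the lower value belongs to the nitro member. The difference, the nitro member's reaction energy less the cyano member's, is itself a reaction energy: that of a formal exchange, the nitro member's reaction run forwards and the cyano member's run backwards. The cyano member's reaction energy shifts by +6.0 kcal/mol between B3LYP-D3(BJ)/def2-SVP and B3LYP-D3(BJ)/def2-TZVP; the nitro member's shifts by +7.4 kcal/mol: the difference goes from -3.5 kcal/mol to -2.1 kcal/mol, a change of 1.4 kcal/mol. For this class the count runs over 381 pairs, which draw on 354 reactions: by size, reaction energies shift by 6.7 kcal/mol in the median and differences change by 0.5 kcal/mol; eight in ten differences change by no more than 1.1 kcal/mol; 298 pairs can be ranked at B3LYP-D3(BJ)/def2-SVP, and at B3LYP-D3(BJ)/def2-TZVP the ranking is unchanged in 260, reversed in none and lost, as too close, in 38; that count includes this pair. Looking ahead to the next pair of this class, take the difference as it stands at B3LYP-D3(BJ)/def2-SVP and use that value at B3LYP-D3(BJ)/def2-TZVP: eight pairs out of ten stay within 1.1 kcal/mol; in 260 of the 298 ranked pairs the lower member stays the same; one reaction energy alone shifts by 6.7 kcal/mol in the median, at least double the 0.5 kcal/mol of a difference; the accuracy of either level is not what these counts test. This pair's own difference changes by 1.4 kcal/mol between the two settings, outside the rule's 1.1 kcal/mol; the nitro member stays the lower member, at B3LYP-D3(BJ)/def2-SVP and at B3LYP-D3(BJ)/def2-TZVP.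

How often such an estimate holds was counted on some computed cases of the class; for further cases it may hold less often.

The reaction energies are better taken from ωB97M-V/def2-TZVP, which on the same geometries gives -62.6 kcal/mol for the cyano member and -65.1 kcal/mol for the nitro member.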